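`O=C1CC/[N+:6](=[CH:7]/C2CC2)[N-:5]1.[CH2:2]=[O:1]`

C7-O1 and N5-C2 are the two bonds that have to form in `O=C1CC/[N+:6](=[CH:7]/C2CC2)[N-:5]1.[CH2:2]=[O:1]>>O=C1CC[N:6]2[C@H:7](C3CC3)[O:1][CH2:2][N:5]12`. C7-N6 drops to a single bond, and O1-C2 drops to a single bond. The step drawn here, read from left to right, is a 1,3-dipolar cycloaddition of an azomethine imine to a carbonyl group. Partner A is `O=C1CC/[N+:6](=[CH:7]/C2CC2)[N-:5]1`, which bears N5, N6 and C7, and partner B is `[CH2:2]=[O:1]`, which bears O1 and C2. The ring of partner A has five members and holds a carbonyl group. In this ring, N5 carries the formal negative charge and stands next to the carbonyl carbon, while N6 carries the formal positive charge. Outside the ring, C7 is double-bonded to N6 and bears a cyclopropyl group and one hydrogen. Partner B has only two hydrogens on C2. As drawn, O1 ends up bonded to C7, the carbon with the cyclopropyl group, and C2 ends up bonded to N5. The product therefore holds N5 and N6 in both of its five-membered rings.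

The drawing leaves several questions open. How long are the two new bonds at the saddle point, and how far has each come? How do the two drawn double bonds stand there? Which partner gives up charge, and what does it cost to bend each partner into shape? How high is the barrier, and where does the step end?

The optimised saddle point has lengths of 2.05 Å for C7-O1 and 1.86 Å for N5-C2 at the transition state. The new bonds end as C7-O1 at 1.42 Å at the product end of the path and N5-C2 at 1.45 Å. For the bonding and the charges, charges are IAO charges and bond orders are Wiberg bond orders in the IAO basis, at B3LYP-D3(BJ)/def2-SVP. C7-O1 has made 32% of its change in bond order at the transition state, and N5-C2 has made 51% of its change in bond order. On average the two forming bonds stand at 42% of their change in bond order, and the transition state is central. The two drawn double bonds appear as C7-N6 with a bond order of 1.40 at the transition state and O1-C2 with a bond order of 1.42. Along the path the bonds change in one stage.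

Now the direction of charge flow. Partner A has given up 0.23 e of charge at the transition state, and partner B has taken up 0.23 e of charge at the transition state. On the oxygen of partner B, the calculation has -0.41 e on O1 at the reactant end of the path and -0.52 e on O1 at the transition state.

Next come the energies. For these, unless the sentence names something else, read every energy as free energy (low modes after Grimme, 1 atm) at ωB97M-V/def2-TZVP on geometries from B3LYP-D3(BJ)/def2-SVP in the gas phase and every barrier as measured from the complex of the two partners. Bending the partners into shape has its price, and the electronic distortion energy of partner A at B3LYP-D3(BJ)/def2-SVP in the gas phase, 18.8 kcal/mol, is larger than that of partner B, 12.7 kcal/mol. Set against this cost is an electronic interaction energy of -30.2 kcal/mol between the two distorted partners at the transition state at B3LYP-D3(BJ)/def2-SVP in the gas phase. For the step as a whole, the calculation arrives at a barrier that comes to 13.6 kcal/mol above the complex of the two partners, in free energy (low modes after Grimme, 1 atm) at ωB97M-V/def2-TZVP//B3LYP-D3(BJ)/def2-SVP in the gas phase. The path ends with a reaction energy of -15.0 kcal/mol between the minima at the two ends of the path, in free energy (low modes after Grimme, 1 atm) at ωB97M-V/def2-TZVP//B3LYP-D3(BJ)/def2-SVP in the gas phase.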